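What the forecaster could see were the structures, the bonds that change, the level and the medium; what it could not see was any number of the calculation.

What does the drawing show? The step is drawn as `CC(C)/[CH:9]=[S+:2]/[O-:5].C[C:7](C)=[CH:1]OC(F)(F)F>>CC(C)[C@H:9]1[S:2][O:5][C:7](C)(C)[C@@H:1]1OC(F)(F)F`. The step drawn here, read from left to right, is a 1,3-dipolar cycloaddition of a sulfine (a thiocarbonyl oxide) to an alkene. Partner A is `CC(C)/[CH:9]=[S+:2]/[O-:5]`, which bears S2, O5 and C9, and partner B is `C[C:7](C)=[CH:1]OC(F)(F)F`, which bears C1 and C7. C9 carries an isopropyl group and a hydrogen, C1 carries a hydrogen and the trifluoromethoxy group, and C7 carries two methyl groups. Two bonds form, C9-C1 and O5-C7, and the product holds a ring of five atoms: C9, S2, O5, C7 and C1. C1-C7 drops to a single bond, and so does C9-S2.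

What might one foresee from these structures alone? The forecaster reasoned that C9-C1 should be the further advanced bond, since it would join the electrophilic end of the dipole to a carbon whose oxygen still lent some electron density, but it was mistaken to credit that density to C1, as such an oxygen's π donation enriches the far carbon, C7. The forecaster expected O5-C7 to trail because of the two methyl groups on C7 and a weaker charge match. The forecaster concluded that the saddle point should show a shorter C9-C1 distance than O5-C7 distance. The forecaster reasoned that one bond would be well advanced and the other only partly formed, and that the reaction would release energy, so it concluded that the transition state should be central. It thought the trifluoromethoxy group would be a much poorer donor than a simple alkoxy group, which would leave the alkene only mildly activated. The forecaster judged that this mild activation and the two methyl groups on C7 should fix the height of the barrier above the complex.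

How far apart are the closing atoms at the saddle point? The optimised structure is a saddle point with a single imaginary frequency of 394i cm-1. Between the two carbons it has a C9-C1 distance of 2.18 Å at the transition state, against a C9-C1 distance of 1.53 Å at the product end of the path. The blind forecast of 2.20 Å for C9-C1 at the transition state was 0.02 Å too long, which counts as a hit. Across the other gap the structure has an O5-C7 distance of 2.27 Å, against an O5-C7 distance of 1.45 Å at the product end of the path. The blind forecast of 2.45 Å for O5-C7 at the transition state was 0.18 Å too long.

How far have the bonds come at that point? The charges are IAO charges and the bond orders are of Wiberg's kind, in the IAO basis, at B3LYP-D3(BJ)/def2-SVP. The new bonds stand at C9-C1 with a bond order of 0.39 at the transition state and O5-C7 with a bond order of 0.25. The bonds that the partners bring along stand at C9-S2 with a bond order of 1.32, C1-C7 with a bond order of 1.46 and S2-O5 with a bond order of 1.14. C9-C1 has covered 39% of the way to its product bond order, and O5-C7 has covered 27% of the way to its product bond order. The two forming bonds have made 33% of their change in bond order on average. The blind forecast that the transition state would be central does not hold: this is an early transition state.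

Which way does charge go between the two molecules? Partner B has given up 0.09 e of charge at the transition state, and partner A has taken up 0.09 e of charge at the transition state. For the frontier orbitals, the gap from the HOMO of partner B to the LUMO of partner A at B3LYP-D3(BJ)/def2-SVP, 4.9 eV, is smaller than the gap from the HOMO of partner A to the LUMO of partner B at B3LYP-D3(BJ)/def2-SVP, 6.9 eV.

What does the approach cost, and what does it pay back? Energies come in here. Barriers are counted from the complex of the two partners; unless something else is named they are given in enthalpy, in the gas phase, at M06-2X/def2-TZVP//B3LYP-D3(BJ)/def2-SVP. The 14.1 kcal/mol of electronic energy to distort partner A, the 11.1 kcal/mol of electronic energy to distort partner B and the electronic interaction energy of -18.5 kcal/mol between them add up to the barrier of 6.7 kcal/mol in electronic energy above the separated molecules at B3LYP-D3(BJ)/def2-SVP in the gas phase.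

How high is the barrier, and what lies beyond it? The step as a whole comes with a -29.4 kcal/mol reaction energy in enthalpy between the minima at the two ends of the path at M06-2X/def2-TZVP//B3LYP-D3(BJ)/def2-SVP in the gas phase. The climb to the saddle point is a 22.7 kcal/mol barrier in enthalpy above the complex of the two partners at M06-2X/def2-TZVP//B3LYP-D3(BJ)/def2-SVP in the gas phase. The blind forecast of 14.0 kcal/mol for the barrier in enthalpy above the complex of the two partners at M06-2X/def2-TZVP//B3LYP-D3(BJ)/def2-SVP in the gas phase was 8.7 kcal/mol too low.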